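The bonds to make can be read straight off `C[CH:3]=[N+:4]=[N-:1].C/[N:2]=[CH:9]/CCC#N>>C[C@@H:3]1[N:4]=[N:1][N:2](C)[C@H:9]1CCC#N`: C3-C9 forms and N1-N2 forms. No bond is drawn as breaking. C3-N4 drops to a single bond, and C9-N2 drops to a single bond.

Look at what each partner brings. In the diazo compound `C[CH:3]=[N+:4]=[N-:1]`, C3 carries a methyl group and a hydrogen, N4 is the middle nitrogen with the formal plus charge, and N1 is the end nitrogen with the formal minus charge. In the imine `C/[N:2]=[CH:9]/CCC#N`, N2 carries a methyl group, and C9 carries a hydrogen and a chain of two methylene groups ending in a cyano group. That cyano group is drawn unchanged on the product side. The new bonds join carbon to carbon and nitrogen to nitrogen, so the product `C[C@@H:3]1[N:4]=[N:1][N:2](C)[C@H:9]1CCC#N` has a five-membered ring of C3, N4, N1, N2 and C9. C3 and C9 are both drawn as stereocentres in it.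

The step drawn here, read from left to right, is a 1,3-dipolar cycloaddition of a diazo compound to an imine.

The saddle point and the minima on both sides were optimised at B3LYP-D3(BJ)/def2-SVP in the gas phase, and at the saddle point the reacting atoms form a ring of five atoms. For anyone planning this step, two things are open. How high is the barrier to closing that ring? And how far does the number differ from one level to the next on the same optimised structures?

Energies are given in electronic energy at B3LYP-D3(BJ)/def2-SVP in the gas phase, unless something else is named, and a barrier is counted from the separated molecules. The calculation gives a 14.1 kcal/mol barrier in electronic energy above the separated molecules at B3LYP-D3(BJ)/def2-SVP in the gas phase. The step as a whole carries a reaction energy in electronic energy between the separate, relaxed molecules of the two sides at B3LYP-D3(BJ)/def2-SVP in the gas phase that comes to -27.4 kcal/mol.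

Now keep the functional and swap the basis set, with single points on those same geometries. This yields an 11.9 kcal/mol barrier in electronic energy above the separated molecules at B3LYP-D3(BJ)/6-31G(d)//B3LYP-D3(BJ)/def2-SVP in the gas phase. Going from B3LYP-D3(BJ)/def2-SVP to B3LYP-D3(BJ)/6-31G(d)//B3LYP-D3(BJ)/def2-SVP, in electronic energy in the gas phase, lowers the barrier, counted from the separated molecules, by 2.2 kcal/mol. On those geometries the whole step carries a reaction energy in electronic energy between the separate, relaxed molecules of the two sides at B3LYP-D3(BJ)/6-31G(d)//B3LYP-D3(BJ)/def2-SVP in the gas phase that comes to -29.2 kcal/mol.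

The next two levels swap both the functional and the basis set, again with single points on the same geometries. The first of them returns a 14.2 kcal/mol barrier in electronic energy above the separated molecules at PBE0-D3(BJ)/def2-TZVP//B3LYP-D3(BJ)/def2-SVP in the gas phase. Across the whole step it has a reaction energy in electronic energy between the separate, relaxed molecules of the two sides at PBE0-D3(BJ)/def2-TZVP//B3LYP-D3(BJ)/def2-SVP in the gas phase that comes to -32.4 kcal/mol. Going from B3LYP-D3(BJ)/def2-SVP to PBE0-D3(BJ)/def2-TZVP//B3LYP-D3(BJ)/def2-SVP, in electronic energy in the gas phase, moves the barrier, counted from the separated molecules, by 0.1 kcal/mol, which counts as about the same.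

The remaining level comes out with a 16.0 kcal/mol barrier in electronic energy above the separated molecules at ωB97X-D/6-311+G(d,p)//B3LYP-D3(BJ)/def2-SVP in the gas phase. For the step as a whole there is a reaction energy in electronic energy between the separate, relaxed molecules of the two sides at ωB97X-D/6-311+G(d,p)//B3LYP-D3(BJ)/def2-SVP in the gas phase that comes to -32.1 kcal/mol. Going from B3LYP-D3(BJ)/def2-SVP to ωB97X-D/6-311+G(d,p)//B3LYP-D3(BJ)/def2-SVP, in electronic energy in the gas phase, raises the barrier, counted from the separated molecules, by 1.9 kcal/mol.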